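`C[O:9][C@@:4]1(COC(F)(F)F)[N:6]=[N:5]1`

How far have the two ring bonds at C4 opened by the time this three-membered ring reaches its saddle point? The step as drawn is `C[O:9][C@@:4]1(COC(F)(F)F)[N:6]=[N:5]1>>C[O:9][C:4]COC(F)(F)F.[N:6]#[N:5]`. As drawn, from left to right, this step is a loss of dinitrogen from a diazirine to a carbene.

The reactant `C[O:9][C:4]1(COC(F)(F)F)[N:6]=[N:5]1` has a ring of C4, N5 and N6, and N5 and N6 are drawn doubly bonded to each other. C4 carries two groups outside the ring: a methoxy group, attached through O9, and a methylene group whose oxygen leads on to a trifluoromethyl group. Both C4-N5 and C4-N6 break in this step. The nitrogen atoms leave as `N#N`, with a triple bond drawn between them, and C4 stays behind in `C[O:9][C:4]COC(F)(F)F`, bonded only to O9 and the methylene carbon. Three questions are open from the drawing. Do the two ring bonds open in equal measure? What happens at O9-C4, which is drawn single on both sides? And what happens to the charge on C4?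

The optimised ring starts with C4-N6 measuring 1.46 Å at the reactant end of the path and C4-N5 measuring 1.47 Å. The saddle point then has C4-N6 at 1.72 Å and C4-N5 at 2.00 Å at the transition state. By bond order is meant the Wiberg bond order in the IAO basis, by charge the IAO charge, at B3LYP-D3(BJ)/def2-SVP. On that scale, C4-N6 has made 30% of its change in bond order at the transition state, and C4-N5 has made 47% of its change in bond order. The two breaking bonds have made 39% of their change in bond order on average, and the transition state is early. Along the path the bonds change in one stage.

The saddle point also shows a bond order of 2.35 for N6-N5 at the transition state and a bond order of 1.27 for O9-C4, the second of these being the link to the methoxy oxygen. For the charge, the path runs from C4 with a charge of 0.33 e at the reactant end of the path to C4 with a charge of 0.15 e at the transition state.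

How high is the climb to this structure? Unless something else is named, an energy here is an electronic energy at ωB97M-V/def2-TZVP on geometries from B3LYP-D3(BJ)/def2-SVP in the gas phase, and a barrier is counted from the reactant at its lowest located minimum. On the geometries optimised at B3LYP-D3(BJ)/def2-SVP, the saddle point's and those of the minima on both sides, the barrier in electronic energy above the reactant at its lowest located minimum in the gas phase comes to 24.3 kcal/mol at B3LYP-D3(BJ)/def2-SVP, 23.0 kcal/mol at B3LYP/6-31G(d), 21.0 kcal/mol at B3LYP-D3(BJ)/def2-TZVP, 28.5 kcal/mol at M06-2X/def2-TZVP and 26.4 kcal/mol at ωB97M-V/def2-TZVP. The step closes with a -1.9 kcal/mol reaction energy in electronic energy between the separate, relaxed molecules of the two sides at ωB97M-V/def2-TZVP//B3LYP-D3(BJ)/def2-SVP in the gas phase.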